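`c1c[n:5]([CH3:1])[n:2]n1`

The bonds to make and break: C1-N2 forms and C1-N5 breaks in `c1c[n:5]([CH3:1])[n:2]n1>>c1c[n:5][n:2]([CH3:1])n1`. Its class: steps of two public data sets, computed anew, in which bonds between the same elements form, break and change their order in the same pattern.

Reactant first. It is a triazole, a five-membered ring of two adjacent carbons and three nitrogens in an unbroken row, neutral as drawn, with no formal charge on any atom. Going round the ring: carbon, carbon, N5, N2, then an unlabelled nitrogen that closes back to the first carbon. Each ring carbon carries one hydrogen. N5 stands at one end of the nitrogen row, and its three bonds go to a ring carbon, to N2 and to the methyl group. N2 is the middle nitrogen of the row: its ring neighbours are N5 and the unlabelled nitrogen, and it carries no substituent. C1 is the methyl carbon, with its three hydrogens, and it is the one carbon outside the ring.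

The reacting atoms are C1, N2 and N5, and N2 and N5 are directly bonded to each other. The methyl group passes whole from one ring nitrogen to its neighbour. Two bonds change, one forming and one breaking, and both end at C1. The bond between N2 and N5 stays in place, as does every other ring bond, and no hydrogen moves. Reactant and product are isomers.

What is new in the product is the C1-N2 bond: the methyl group now sits on the middle nitrogen, and N5 bears no substituent.

Geometries from B3LYP-D3(BJ)/def2-SVP; on them electronic energies in the gas phase, barriers from the minimum at the reactant end of the path. From B3LYP/def2-SVP to B3LYP-D3(BJ)/def2-SVP this step's barrier goes from 67.8 kcal/mol to 67.7 kcal/mol: by -0.1 kcal/mol. Eight of ten of the 59 steps of its class computed alike show a move between -0.6 kcal/mol and +0.7 kcal/mol, with a median of +0.3 kcal/mol: this step lies inside that span. The class's median move, +0.3 kcal/mol, is small: what counts on a next step of this class computed alike is the allowance: the barrier at B3LYP/def2-SVP with the median added came within 0.9 kcal/mol of the barrier at B3LYP-D3(BJ)/def2-SVP in eight of ten or more of these steps. On this step itself 67.8 kcal/mol with the median added gives 68.1 kcal/mol, 0.4 kcal/mol from the 67.7 kcal/mol at B3LYP-D3(BJ)/def2-SVP: within that allowance; with nothing added the two barriers lie 0.1 kcal/mol apart; this step is one of the 59 steps counted.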